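`CC(C)[C:3](C)=[C:6]=O.CCC[CH:4]=[O:1]>>CCC[C@H:4]1[C@@:3](C)(C(C)C)[C:6](=O)[O:1]1`

`CO[C:3](C)=[C:6]=O.CCC[CH:4]=[O:1]>>CCC[C@@H:4]1[C@:3](C)(OC)[C:6](=O)[O:1]1`

The two reactions shown share their class: either one, taken from left to right as drawn, is a [2+2] cycloaddition of a ketene with a carbonyl compound to a beta-lactone.

One group is swapped between the two structures: the isopropyl member has an isopropyl group where the methoxy member has a methoxy group, joined through its oxygen. Left-hand side of each member: a ketene and butanal. In the ketene, C3 is double-bonded to C6, and C6 is double-bonded to its own oxygen. In butanal, C4 carries a hydrogen and a propyl chain and is double-bonded to O1. Right-hand side of each member: one beta-lactone, with a four-membered ring. Going round that ring, the atoms are C3, C4, O1 and C6, then back to C3. For both members the changes are the same. C3-C4 forms and C6-O1 forms, two new bonds that the left-hand side does not have. C3-C6 drops to a single bond, and C4-O1 drops to a single bond. The swapped group stands directly on C3 on both sides, so it is on an atom whose bonds change: a substituent at the ketene's C3 on the left, a substituent on the ring carbon C3 on the right.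

Lower means further towards the negative; at 1.0 kcal/mol or less apart, two reaction energies are too close to call; neither the kind of energy nor the level changes: each number is an electronic reaction energy at B3LYP-D3(BJ)/def2-SVP; reactants and products keep their gas-phase structures, and the solvent model is applied to these in a single-point calculation; one definition serves both members: right-hand side less left-hand side, taken between the separate, relaxed molecules of the two sides.

In the gas phase the reaction energy of the isopropyl member is -33.3 kcal/mol and that of the methoxy member -42.7 kcal/mol; the methoxy member's reaction energy is the lower of the two, by 9.4 kcal/mol.

The isopropyl member has a reaction energy of -33.4 kcal/mol in a conductor-like polarizable continuum model of toluene, the methoxy member one of -42.1 kcal/mol; the difference comes to 8.7 kcal/mol, and the lower value belongs to the methoxy member.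

The methoxy member's reaction energy less the isopropyl member's equals the energy of an exchange on paper, in which the methoxy member's reaction runs forwards and the isopropyl member's backwards.

On going from the gas phase to the conductor-like model of toluene the reaction energy of the isopropyl member shifts by -0.1 kcal/mol, the one of the methoxy member by +0.6 kcal/mol; the difference reads -9.4 kcal/mol in the gas phase and -8.7 kcal/mol in the conductor-like model of toluene and so changes by 0.7 kcal/mol.

From 357 reactions of this class 461 pairs were formed and counted: by size, reaction energies shift by 0.2 kcal/mol in the median and differences change by 0.2 kcal/mol; eight in ten differences change by no more than 0.4 kcal/mol; ranking is possible in the gas phase for 393 pairs: in the conductor-like model of toluene the ranking comes out the same in 387, opposite in none, too close to call in 6; this pair was itself counted.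

In the case of one more pair from this class, the difference in the gas phase is kept as the estimate in the conductor-like model of toluene, with 0.4 kcal/mol either way covering eight cases out of ten; in 387 of the 393 ranked pairs the lower member stays the same; in this class one reaction energy alone shifts no more than a difference changes: 0.2 kcal/mol against 0.2 kcal/mol in the median; agreement between the two settings is counted; the accuracy of the continuum model is a separate matter.

This pair: a change of 0.7 kcal/mol in the difference, outside the 0.4 kcal/mol that covers eight pairs in ten; the methoxy member stays the lower member, in the gas phase and in the conductor-like model of toluene.

How often such an estimate holds was counted on some computed cases of the class; for further cases it may hold less often.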